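Start with the groups, straight off the drawing: `CC(=O)[C@H:7]([O:5][C:1](C)=[O:4])[CH2:6]c1ccccc1>>C[C:1]([OH:4])=[O:5].CC(=O)/[CH:7]=[CH:6]\c1ccccc1`. The reactant holds a ketone and an ester in one molecule. C7 carries an acetyl group, the ester oxygen O5 and one hydrogen, and it is a stereocentre as drawn. Its neighbour C6 is a methylene carbon that bears the phenyl ring and two hydrogens, one of them named H6. O5 links C7 to C1, the carbonyl carbon of the acetate part, and C1 bears a methyl group and the doubly bonded O4. The step drawn here, read from left to right, is an ester pyrolysis (syn elimination of an acid from a carboxylic or carbonic ester).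

Two molecules come out of one: acetic acid `C[C:1](=[O:5])[OH:4]` and the unsaturated ketone `CC(=O)/[CH:7]=[CH:6]\c1ccccc1`. H6 goes from carbon to oxygen: H6-C6 breaks and H6-O4 forms. C7-O5 breaks as well, and that is the link between the two parts of the reactant. C6-C7 rises to a double bond. Inside the ester group, O5-C1 rises to a double bond and C1-O4 drops to a single bond. At the saddle point the reacting atoms H6, O4, C1, O5, C7 and C6 form a ring of six atoms.

New in the acid is the hydroxyl group on C1, with the former H6 on O4, and O5 is now its carbonyl oxygen. New in the ketone is the double bond between C7 and C6, which leaves one hydrogen on each of these carbons, the acetyl group on C7 and the phenyl ring on C6, drawn cis to each other. The stereocentre at C7 is gone.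

On geometries from B3LYP-D3(BJ)/def2-SVP throughout: electronic energies in the gas phase, with barriers from the reactant at its lowest located minimum. At M06-2X/def2-TZVP this step's barrier is 55.3 kcal/mol, at ωB97M-V/def2-TZVP 54.0 kcal/mol: a move by -1.3 kcal/mol. Over 202 steps of the class, computed alike, that change has a median of -2.5 kcal/mol; its middle eight tenths run from -2.8 kcal/mol to -1.6 kcal/mol: this step lies over the upper end of that span. A next step of this class computed alike: its barrier at M06-2X/def2-TZVP plus the class's median, give or take 0.9 kcal/mol, is what to expect at ωB97M-V/def2-TZVP: it held in eight of ten or more of these steps. On this step itself 55.3 kcal/mol with the median added gives 52.8 kcal/mol, 1.2 kcal/mol from the 54.0 kcal/mol at ωB97M-V/def2-TZVP: outside that allowance; with nothing added the two barriers lie 1.3 kcal/mol apart; this step is one of the 202 steps counted.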